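`CS[C@@H:1]1[CH:9]=[CH:5][CH2:8]1`

A methylthio group sits on C1 of this small ring, and each of the other three ring carbons carries hydrogen alone: `CS[C@@H:1]1[CH:9]=[CH:5][CH2:8]1>>CS/[CH:1]=[CH:9]/[CH:5]=[CH2:8]`. As drawn, from left to right, this step is an electrocyclic ring opening of a cyclobutene.

The starting material has its ring carbons in the order C1, C9, C5, C8 and back to C1. C9 and C5 are the two alkene carbons, each with one hydrogen. C8 is a plain methylene, joined to C5 on one side and to C1 on the other. C1 is the one stereocentre as drawn: it holds the sulfur, one hydrogen, C8 and C9. The sulfur therefore stands directly on one end of the bond that breaks, and the other end of that bond, C8, has two hydrogens. C1 stands next to the double bond through C9, and C8 stands next to it through C5. The sulfur carries its methyl group on the far side, and neither carbon-sulfur bond changes in this step.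

All the changes lie among the same four carbons. C1-C8 breaks. C1-C9 rises to a double bond. C5-C8 rises to a double bond. C9-C5 drops to a single bond. Nothing is added or removed, so both sides hold the same atoms.

What is new in the product is an open diene chain, with sulfur on one terminal carbon and a methylene at the other. The drawn stereocentre has gone, and the sulfur and C5 stand on opposite sides of the C1-C9 double bond.

Counted from the reactant at its lowest located minimum: electronic energies, gas phase, geometries from B3LYP-D3(BJ)/def2-SVP throughout. At M06-2X/def2-TZVP this step's barrier is 29.9 kcal/mol, at ωB97M-V/def2-TZVP 30.5 kcal/mol: a move by +0.6 kcal/mol. Of its class 208 steps are computed alike: for them that move has a median of +0.3 kcal/mol, and eight of ten lie between 0.0 kcal/mol and +0.9 kcal/mol: this step lies inside that span. The class's median move, +0.3 kcal/mol, is small: what counts on a next step of this class computed alike is the allowance: the barrier at M06-2X/def2-TZVP with the median added came within 0.6 kcal/mol of the barrier at ωB97M-V/def2-TZVP in eight of ten or more of these steps. Held against this step: the sum, 30.2 kcal/mol, lies 0.3 kcal/mol from the barrier at ωB97M-V/def2-TZVP, 30.5 kcal/mol: inside the allowance.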